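Study notes on one step, with the reaction as drawn: `Clc1ccc2n(C)c(C(=O)NC3(c4ccc(CC(=O)NOC)cc4)COC3)cc2[c:3]1[Cl:9].[c:8]1([O-:1])ccccc1>>[c:3]1(c2c(ccc1Cl)n(C)c(c2)C(NC1(c2ccc(CC(=O)NOC)cc2)COC1)=O)[O:1][c:8]1ccccc1.[Cl-:9]`. Cl9 is bonded to C3, in the six-membered ring of the fused core of the substrate. The ring atoms next to C3 are a ring-fusion carbon and a carbon with a second chlorine. The five-membered ring carries a nitrogen with a methyl group and, on the carbon next to that nitrogen, a carboxamide that links to the rest of the substrate. In the phenoxide the formal negative charge is on O1, which is bonded to C8. One bond has to form and one has to break: C3-O1 forms and C3-Cl9 breaks.

The drawing shows an attack by an anionic nucleophile on a halogen-bearing aromatic carbon.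

The forecaster judged the ring poorly activated. The forecaster thought the ring nitrogen would donate electron density and the carboxamide would withdraw only weakly from C3. The forecaster judged phenoxide a weak nucleophile that would offer little driving force. The forecaster reasoned that the ring would carry the charge poorly and that the anion would stay shared between O1 and Cl9. The forecaster pictured the C3-O1 distance as longer than a normal aryl ether bond, with C3-Cl9 stretched beyond its normal length. The forecaster assumed that the phenoxide would be bound to the amide hydrogens in the reactants and that this binding would be lost at C3. The forecaster concluded that the lost binding would raise the barrier of an unactivated aryl chloride.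

Now the transition state. The optimised structure has 1.77 Å for C3-O1 and 1.79 Å for C3-Cl9 at the saddle. For comparison, the outer pictures hold a C3-Cl9 distance of 1.73 Å at the reactant end and a C3-O1 distance of 1.37 Å at the end of the path. For the carbon-oxygen distance, the blind guess of 1.80 Å for C3-O1 at the transition state proved 0.03 Å too long. The forecast of 2.10 Å for C3-Cl9 was 0.31 Å too long.

How far has each bond changed? Wiberg bond orders and charges were computed with GFN2-xTB. The saddle point shows C3-O1 with a bond order of 0.49 in the transition structure and C3-Cl9 with a bond order of 0.91. On the phenoxide side the same structure has C8-O1 with a bond order of 1.19. Which partner gives electrons? The phenoxide has given up charge at the transition state, and the substrate has taken up charge at the transition state.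

How high is the step?

The origin of the energies and geometries is the neural network potential OrbMol v2. The measure is gas-phase free energy (1 atm, 298 K, Grimme's treatment of low modes), from the complex of the two partners, save where noted. This step has a barrier that comes to 28.4 kcal/mol. The blind guess of 33.0 kcal/mol for the barrier ended up 4.6 kcal/mol too high. For the overall balance, the computation yields a -24.2 kcal/mol reaction energy from start to end of the path, where the products stay together as one complex. At this level, and from complex to complex, the step is more downhill than the forecast of little driving force suggested. The path started from a single initial conformer. The potential mimics ωB97M-V in def2-TZVPD. A fit to DFT on like steps lowered the energy of the saddle point by three tenths of a kcal/mol.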